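Methyl member: `CC[N-:5]/[N+:9](C)=[N:6]/C.C[C:2]#[CH:7]>>CC[N:5]1[N:9](C)[N:6](C)[C:2](C)=[CH:7]1`

Trifluoromethyl member: `CC[N-:5]/[N+:9](C)=[N:6]/C.FC(F)(F)[C:2]#[CH:7]>>CC[N:5]1[N:9](C)[N:6](C)[C:2](C(F)(F)F)=[CH:7]1`

One class holds both reactions shown: taken from left to right as drawn, either one is a 1,3-dipolar cycloaddition of an azimine to an alkyne.

One change separates the two drawings: the group on C2 of the alkyne is a methyl group in the methyl member and a trifluoromethyl group in the trifluoromethyl member. Left-hand side, in both: two separate molecules. One is the open azimine chain of N5, N9 and N6, with an ethyl group on N5, methyl groups on N9 and N6, a formal negative charge on N5, a formal positive charge on N9, and a double bond between N9 and N6. The other is the terminal alkyne, with a triple bond between C2 and C7 and a hydrogen on C7. Right-hand side: one neutral molecule holding a five-membered ring of N5, N9, N6, C2 and C7. New on the right are N6-C2 and N5-C7: two bonds form, and they close the ring. No bond is gone outright. N6-N9 drops to a single bond, C2-C7 is a double bond on the right, and the two formal charges are gone. The changed group sits directly on C2 on both sides: on an alkyne carbon on the left, on a ring carbon on the right.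

Neither the level nor the medium changes: each number is a reaction energy at B3LYP-D3(BJ)/def2-SVP in the gas phase; the structures of reactants and products were optimised once, at B3LYP-D3(BJ)/def2-SVP, and their harmonic frequencies come from that level too; right-hand side less left-hand side, taken between the separate, relaxed molecules of the two sides: that is either member's reaction energy; two reaction energies within 1.0 kcal/mol of each other are too close to call; otherwise the more negative one is named as the lower; zero-point correction means adding, for each molecule, the energy that its harmonic vibrations keep at absolute zero.

The methyl member's reaction energy in electronic energy amounts to -53.6 kcal/mol, the trifluoromethyl member's to -62.0 kcal/mol: the trifluoromethyl member is lower in reaction energy by 8.4 kcal/mol.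

Taken in the zero-point-corrected energy, the reaction energy is -49.2 kcal/mol in the methyl member's case and -57.9 kcal/mol in the trifluoromethyl member's, so that the trifluoromethyl member lies 8.7 kcal/mol lower.

Subtracting the methyl member's reaction energy from the trifluoromethyl member's gives the energy of a formal exchange: the trifluoromethyl member's reaction forwards, the methyl member's backwards.

The shifts from electronic energy to the zero-point-corrected energy are +4.4 kcal/mol (the methyl member) and +4.1 kcal/mol (the trifluoromethyl member); the difference was -8.4 kcal/mol and becomes -8.7 kcal/mol: a change of 0.3 kcal/mol.

From 377 reactions of this class 570 pairs were formed and counted: 0.2 kcal/mol is the median size of a difference's change, 4.0 kcal/mol that of a reaction energy's shift; in eight pairs out of ten the change is 0.4 kcal/mol or less; a lower member is named in electronic energy in 447 pairs; in the zero-point-corrected energy that member stays lower in 431, gives way in none, and the call is too close in 16; this pair was itself counted.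

On a further pair from this class, the difference in electronic energy is kept as the estimate in the zero-point-corrected energy, with 0.4 kcal/mol either way covering eight cases out of ten; the ranking is kept in 431 of 447 ranked pairs; the 0.2 kcal/mol of a difference compares with 4.0 kcal/mol for a reaction energy on its own: at least double; whether the harmonic treatment is right in itself, these counts do not say.

For this pair the rule is off by 0.3 kcal/mol, a miss within the 0.4 kcal/mol that covers eight pairs in ten; in electronic energy as in the zero-point-corrected energy, the lower reaction energy belongs to the trifluoromethyl member.

How often such an estimate holds was counted on some computed cases of the class; for further cases it may hold less often.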